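In `N#Cc1ccc(-c2ccc[n:1][c:4]2[N:2]=[N+:9]=[N-:8])cc1>>N#Cc1ccc(-c2ccc[n:1]3[c:4]2[n:2][n:9][n:8]3)cc1`, an azide group sits on C4 of a pyridine ring, and the ring nitrogen N1 stands directly beside it. The step drawn here, read from left to right, is an azide-tetrazole ring closure.

The reactant is a pyridine with substituents on two neighbouring ring carbons. C4, which is bonded to N1, carries the azide, and the carbon on the other side of C4 carries a phenyl ring with a cyano group at its para position. As drawn, N1 has two neighbours, C4 and an unlabelled ring carbon, and it bears neither a substituent nor a formal charge. The azide is an unbranched chain of three nitrogens: N2 is bonded to C4 and N9, N9 is bonded to N2 and N8, and N8 is the terminal atom, bonded to N9 alone. N9 carries a positive formal charge and N8 a negative one, and the molecule as a whole is neutral.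

One bond forms, N1-N8, between the ring nitrogen and the terminal nitrogen of the azide. No bond breaks. C4-N2 gains double-bond character. N9-N8 is drawn as a double bond in the reactant and is a bond of the new ring in `N#Cc1ccc(-c2ccc[n:1]3[n:8][n:9][n:2][c:4]23)cc1`. That new ring has five members, N1, C4, N2, N9 and N8, four nitrogens and one carbon, and it shares N1 and C4 with the pyridine ring. N1 is now bonded to three atoms, N8 has two nitrogen neighbours, and the product is drawn with no formal charges. The cyanophenyl group stays on the carbon next to C4.

Electronic energies in the gas phase, barriers from the reactant at its lowest located minimum; both levels on geometries from B3LYP-D3(BJ)/def2-SVP. This step's barrier reads 19.5 kcal/mol at B3LYP-D3(BJ)/def2-SVP and 19.7 kcal/mol at B3LYP-D3(BJ)/def2-TZVP, a move by +0.2 kcal/mol. That move has a median of -0.1 kcal/mol in its class (355 steps computed alike) and runs from -0.5 kcal/mol to +0.7 kcal/mol in eight of ten: this step lies inside that span. Between B3LYP-D3(BJ)/def2-SVP and B3LYP-D3(BJ)/def2-TZVP the class's median move is small, -0.1 kcal/mol: on a next step of this class computed alike it is the allowance that counts: 0.8 kcal/mol around the barrier at B3LYP-D3(BJ)/def2-SVP with the median added, as in eight of ten or more of these steps. Held against this step: the sum, 19.4 kcal/mol, lies 0.3 kcal/mol from the barrier at B3LYP-D3(BJ)/def2-TZVP, 19.7 kcal/mol: inside the allowance.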